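`[CuH:4]<-1(<-[CH:3](CCC(=O)N(C(=O)OC(C)(C)C)OC(OC(C)(C)C)=O)=[CH2:1]1)<-[C]1N(c2c(C)cccc2C)C=CN1c1c(C)cccc1C`

Start with what stays put: on either side of this step the carbene remains on copper, and the chain on C3 keeps its amide carbonyl and its nitrogen, which carries a tert-butoxycarbonyl group and an oxygen capped as a tert-butyl carbonate. Here is the step: `[CuH:4]<-1(<-[CH:3](CCC(=O)N(C(=O)OC(C)(C)C)OC(OC(C)(C)C)=O)=[CH2:1]1)<-[C]1N(c2c(C)cccc2C)C=CN1c1c(C)cccc1C>>[Cu:4](<-[C]1N(c2c(cccc2C)C)C=CN1c1c(C)cccc1C)[CH2:1][CH2:3]CCC(N(OC(=O)OC(C)(C)C)C(=O)OC(C)(C)C)=O`. As drawn, the step is an insertion of an alkene into a copper-hydrogen bond that leaves copper on the end carbon. In the starting complex Cu4 holds a dixylyl imidazolylidene carbene. Beside the carbene, Cu4 holds H4 and the alkene C1-C3 side-on, with C1 as the bare terminal methylene and C3 as the carbon bearing the chain. By the drawing, C3-H4 forms, and Cu4-H4 and Cu4-C3 break. The origin of both energies and geometries is OrbMol v2, which is a neural network potential; it was trained to reproduce ωB97M-V/def2-TZVPD, and a small network, taught at that level on copper hydride insertions that leave copper on the inner carbon and on like steps at other metals, but on none that leave copper on the end carbon, corrected both geometries and energies. On the product side Cu4 keeps its carbene and holds an alkyl group through C1, and C3 has become a methylene carrying the chain.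

The drawing leaves some questions open. Which way round does the hydrogen add? The drawing set the direction of addition, the calculation did not choose it, and the direction with Cu4 on C3 is not covered here. Does the hydride go for the alkene ahead of the carbonyl groups or the nitrogen-oxygen link? Whether the hydride would take another group of the molecule first was not examined. How did the complex come together in the cycle? This is one step of the cycle, from a complex taken as formed. Which spin state do the points sit on? All three points were treated as singlets.

Now to the shape, starting with the hold of the metal on the travelling hydrogen. In the reactant form Cu4-H4 is 1.58 Å, at the saddle point 1.64 Å. On the receiving side, at the transition state C3-H4 stands at 1.57 Å. The other contact to the metal reads as follows. Cu4-C3 is 2.05 Å both in the reactant form and at the transition state. Inside the alkene, the carbon-carbon link tells its own part. In the reactant form C3-C1 is 1.38 Å, at the saddle point 1.45 Å. Bond lengths at the end are not given, as too few were checked.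

Then to the energies. Numbers mean gas-phase electronic energy, measured from the first minimum. From the reactant form the step climbs over an activation barrier of 15.8 kcal/mol. One starting conformer stands behind the barrier. The step ends 17.7 kcal/mol below its start, and the product form faces an activation barrier of 33.5 kcal/mol for the way back. One caution to keep beside these figures: zero-point energy is missing from the electronic energies, while a hydrogen moves in this step.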